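A: Take the reaction as drawn, `C[C@@H:7]1[CH:2]=[C:1](c2ccc(Cl)cc2)[CH2:5][C:8](=O)[O:3]1>>C/[CH:7]=[CH:2]\[C:1](c1ccc(Cl)cc1)=[CH2:5].O=[C:8]=[O:3]`. C7 carries a methyl group, a hydrogen and the ring oxygen O3, and its other ring neighbour is the alkene carbon C2. C1, the other end of that double bond, bears the para-chlorophenyl group. C5 is a methylene group between C1 and the carbonyl carbon C8, and C8 is bonded to O3, which completes the ring.

B: What ring is that?

A: A six-membered ring of five carbons and one oxygen, a cyclic ester with one carbon-carbon double bond.

B: Which bonds have to go for carbon dioxide to leave?

A: Two ring bonds tie the ester unit to the rest: C5-C8 on the carbon side and C7-O3 on the oxygen side. C5-C8 breaks, C7-O3 breaks, and C8 leaves with both its oxygens as carbon dioxide.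

B: What stays behind?

A: A chain of four carbons, C7, C2, C1 and C5. C5-C1 rises to a double bond, C2-C7 rises to a double bond, and C1-C2 drops to a single bond. That gives a diene with a methylene end at C5, the aryl group on C1 and the methyl group on C7. As drawn, the methyl group on C7 and C1 stand cis across C2-C7.

B: And the hydrogens?

A: Each stays on its carbon: C5 keeps two, C2 and C7 keep one each, and C1 has none.

B: And the carbon dioxide end?

A: O3-C8 rises to a double bond, next to the carbonyl that C8 already has.

B: How high is the saddle point between that ring and those two products?

A: No structure was relaxed in a solvent: each number there rests on single points at the gas-phase geometries and is set against the gas phase; energies are electronic, at B3LYP-D3(BJ)/def2-SVP, the barrier counted from the minimum at the reactant end of the path; 0.5 kcal/mol or less counts as about the same. The calculation finds a barrier of 42.2 kcal/mol in the gas phase for this step.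

B: The conductor-like model lowers the barrier by 3.4 kcal/mol in acetonitrile and lowers it by 1.8 kcal/mol in toluene.

A: SMD lowers the barrier by 2.6 kcal/mol in acetonitrile and lowers it by 1.1 kcal/mol in toluene.

B: Between the conductor-like model and SMD the barrier differs most for acetonitrile: by 0.8 kcal/mol, SMD's being the higher.

A: Charges are IAO charges.

B: The labelled atoms are C1, C2, C5, C7, C8 and O3 of the ring as drawn, and at them C5-C8 breaks, C7-O3 breaks, C5-C1 rises to a double bond, C2-C7 rises to a double bond, O3-C8 rises to a double bond and C1-C2 drops to a single bond.

A: At the transition state the labelled atoms bear 0.20 e more charge, signs aside, than at the reactant end of the path.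

B: Of every 100 steps computed alike whose labelled atoms bear over 0.10 e more charge, signs aside, at the transition state, acetonitrile in the conductor-like model lowers the barrier in 64, leaves it about the same in 21 and raises it in 15: this step is one of the 64 with the lower barrier; in SMD acetonitrile lowers this step's barrier.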